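The bonds to be made and broken in `CC(C)C[C@@H:5]1[CH:7]=[CH:4][O:3]1>>CC(C)C/[CH:5]=[CH:7]/[CH:4]=[O:3]` all lie among four labelled atoms: O3, C4, C7 and C5. As drawn, from left to right, this step is a four-electron ring opening of a 2H-oxete. The reactant `CC(C)C[C@@H:5]1[CH:7]=[CH:4][O:3]1` is a four-membered ring of exactly these atoms, one oxygen and three carbons. O3 is the ring oxygen and is singly bonded to both C4 and C5. C4 and C7 share the one double bond of the ring, and each of them carries one hydrogen. C5 is the saturated ring carbon. It carries one hydrogen and an isobutyl group, attached through the methylene of that group, and it is the one stereocentre of the molecule as drawn. The isobutyl group holds no bond that changes in this step. Reactant and product are isomers, and the step involves one molecule with no partner. O3-C5 breaks, and the ring opens at that bond. The other three ring bonds stay in place and change their order: O3-C4 rises to a double bond, C7-C5 rises to a double bond, and C4-C7 drops to a single bond. The product `CC(C)C/[CH:5]=[CH:7]/[CH:4]=[O:3]` is an open chain. New in it are an aldehyde group, in which C4 bears its hydrogen and a double bond to O3, and an alkene drawn trans, with the isobutyl group on C5 and the aldehyde carbon on C7 on opposite sides. With its double bond, C5 has ceased to be a stereocentre. The two double bonds of the product stand on either side of C4-C7. Geometries from B3LYP-D3(BJ)/def2-SVP; on them electronic energies in the gas phase, barriers from the reactant at its lowest located minimum. This step's barrier reads 27.7 kcal/mol at M06-2X/def2-TZVP and 24.8 kcal/mol at ωB97M-V/def2-TZVP, a move by -2.9 kcal/mol. Among the 206 steps of its class computed alike the median move is -2.7 kcal/mol; between -3.1 kcal/mol and -2.3 kcal/mol lie eight of ten: this step lies inside that span. Add the class's median to a barrier at M06-2X/def2-TZVP: in eight of ten or more of these steps the sum lay within 0.4 kcal/mol of the barrier at ωB97M-V/def2-TZVP; on a next step of the class allow for as much. For this step the sum is 25.0 kcal/mol and the barrier at ωB97M-V/def2-TZVP 24.8 kcal/mol: 0.2 kcal/mol apart, within the allowance.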